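What comes to mind first on seeing this step as drawn, `CC[S@@:8](=O)c1ccccc1Cl.C[C:2](=[O:4])[O:5][OH:7]>>CC[S@@:8](=O)(c1ccccc1Cl)=[O:7].C[C:2]([OH:4])=[O:5]`? As drawn, from left to right, this step is an oxidation of a sulfoxide to a sulfone by a peracid. Partner A is `CC[S@@:8](=O)c1ccccc1Cl`, which bears S8, and partner B is `C[C:2](=[O:4])[O:5][OH:7]`, which bears C2, O4, O5, H7 and O7.

The forecaster reasoned that S8 should use its lone pair to attack O7. It reasoned that O7-O5 should break in that same pass, and that H7 should move from O7 to O4. The forecaster argued that a sulfur already carrying an oxygen should be a weak nucleophile. The ethyl group should help slightly. The forecaster expected the aryl ring with its ortho chlorine to raise the barrier somewhat. The forecaster judged that the weak peroxide bond should work the other way. The forecaster expected S8-O7 to be well on its way at the transition state. O7-H7 should be barely stretched, with H7 still on O7. The forecaster reasoned that the strongly downhill reaction should pull the hydrogen transfer toward the reactant side. The forecaster concluded that the transition state should be central overall.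

What has to be known to test any of this? The positions of the atoms come before everything else, and the new sulfur-oxygen contact needs a scale. The scale comes from the end of the path, with S8-O7 measuring 1.48 Å at the product end of the path. Next comes S8-O7 measuring 2.08 Å at the transition state; the forecast of 2.05 Å for S8-O7 was 0.03 Å too short, which counts as a hit.

Has the hydrogen moved away from its oxygen? The calculation starts from O7-H7 measuring 1.00 Å at the reactant end of the path and reaches O7-H7 measuring 1.02 Å at the transition state; the forecast of 1.02 Å for O7-H7 was exactly right, which counts as a hit.

What of the peroxide link? The optimised structures give O7-O5 measuring 1.43 Å at the reactant end of the path and O7-O5 measuring 1.82 Å at the transition state. The oxygen that receives the hydrogen shows H7-O4 measuring 1.61 Å, set against H7-O4 measuring 0.99 Å at the product end of the path.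

Lengths in different bonds are hard to compare, and the question of how far each bond has come needs a common measure. Here the bond orders are of Wiberg's kind, in the IAO basis and the charges are IAO charges, at B3LYP-D3(BJ)/def2-SVP. For the forming sulfur-oxygen bond, S8-O7 has covered 34% of the way to its product bond order at the transition state. For the peroxide bond, O7-O5 has covered 49% of the way to its product bond order. On the two bonds of the hydrogen, O7-H7 has covered 6% of the way to its product bond order, and H7-O4 has covered 22% of the way to its product bond order. What does that come to across the whole step? The four forming and breaking bonds have made 28% of their change in bond order on average, and along the path the bonds change in one stage. The blind forecast that the transition state would be central does not hold: this is an early transition state.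

Which atoms carry the electronic change? At sulfur the calculation shows S8 with a charge of 1.04 e at the reactant end of the path and S8 with a charge of 1.32 e at the transition state. On the leaving side it shows O5 with a charge of -0.22 e at the reactant end of the path and O5 with a charge of -0.34 e at the transition state.

Only now can the cost be asked about. The level is M06-2X/def2-TZVP//B3LYP-D3(BJ)/def2-SVP in the gas phase and the energies are given in electronic energy, unless something else is named; a barrier is counted from the separated molecules. The two ends of the step are separated by a reaction energy of -66.0 kcal/mol in electronic energy between the separate, relaxed molecules of the two sides at M06-2X/def2-TZVP//B3LYP-D3(BJ)/def2-SVP in the gas phase.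

How is the climb made up? The electronic distortion energy of partner B at B3LYP-D3(BJ)/def2-SVP in the gas phase, 25.4 kcal/mol, is larger than that of partner A, 1.8 kcal/mol. Contact between the two brings an electronic interaction energy of -17.6 kcal/mol between the two distorted partners at the transition state at B3LYP-D3(BJ)/def2-SVP in the gas phase. The 1.8 kcal/mol of electronic energy to distort partner A, the 25.4 kcal/mol of electronic energy to distort partner B and the electronic interaction energy of -17.6 kcal/mol between them add up to the barrier of 9.6 kcal/mol in electronic energy above the separated molecules at B3LYP-D3(BJ)/def2-SVP in the gas phase.

One figure remains to be asked for, the height of the pass under the stated convention. The answer is a 24.3 kcal/mol barrier in electronic energy above the separated molecules at M06-2X/def2-TZVP//B3LYP-D3(BJ)/def2-SVP in the gas phase; the blind forecast of 17.0 kcal/mol for the barrier in electronic energy above the separated molecules at M06-2X/def2-TZVP//B3LYP-D3(BJ)/def2-SVP in the gas phase was 7.3 kcal/mol too low. M06-2X/def2-TZVP puts the barriers of this class too high, and here B3LYP-D3(BJ)/def2-SVP happens to be the better guide: in the gas phase it gives this step an electronic barrier of 9.6 kcal/mol above the separated molecules.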